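Which bonds form and which break? The drawing `[H]/[N:8]=[CH:1]/C[CH:3](N)[OH:5]>>N[C:3](C[CH2:1][NH2:8])=[O:5]` is the first reaction, and `C[C:10](=O)[NH:4][C:14](O)=[C:11](C)C>>[H]/[N:4]=[C:14](\O)[C:11](C)(C)[C:10](C)=O` is the second reaction. An arrow settles nothing until the atoms on both sides have been checked, label by label.

Start with the list of the first reaction. Two bonds form there, C1-H3 and N8-H5. Two bonds break, C3-H3 and O5-H5. Nothing is lost to the outside: H3 leaves C3 for C1, and H5 leaves O5 for N8. Two other bonds stay between the same atoms and change their order: C3-O5 rises to a double bond, and C1-N8 drops to a single bond.

Now the molecule itself. Left of the arrow stands a chain of three carbons. C1 sits at one end, bears one hydrogen of its own and is doubly bonded to N8, and N8 bears one hydrogen of its own. C3 sits at the other end and bears an amino group, the hydroxyl group of O5 and H5, and the hydrogen H3. A methylene group links C1 and C3, and none of its bonds stands on the list. Right of the arrow the chain is still there, with the same three carbons in the same sequence. C3 now bears the amino group and a double bond to O5: an amide group. C1 has become a second methylene group, and N8 has become an amino group. What is there at the end that was missing at the start: the amide group at one end of the chain and a new amino group at the other. What is gone: the hydroxyl group and the carbon-nitrogen double bond. The amino group on C3 comes through with its bonds untouched. At the transition state the reacting atoms form a ring of six atoms: C1, H3, C3, O5, H5 and N8. The methylene group stands outside that ring, and so does the amino group on C3.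

The second reaction has its own list, and it gets the same audit. One bond forms, C10-C11, and one bond breaks, N4-C10. N4-C14 rises to a double bond, and C14-C11 drops to a single bond. The molecule left of the arrow is built around N4, which bears one hydrogen and links two carbons. On one side stands C10, the carbon of an acetyl group, with its methyl group and its doubly bonded oxygen. On the other side stands C14, which bears a hydroxyl group and a double bond to C11. C11 carries two methyl groups. The acetyl group on N4 is an amide group. Right of the arrow the acetyl group has moved from N4 to C11. C11 now has four carbon neighbours: its two methyl carbons, C10 and C14. C14 still bears its hydroxyl group and now has a double bond to N4, and N4 still bears its hydrogen. What is new at the end: a ketone at C10, a carbon with four carbon neighbours, and a carbon-nitrogen double bond. What is gone: the amide group and the carbon-carbon double bond. Check the hydrogens here too: every one of them stays on the atom that bears it at the start, and no bond on the list ends at a hydrogen. At the transition state the reacting atoms form a ring of four atoms: N4, C10, C11 and C14. The three methyl groups and both oxygen atoms stand outside that ring.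

Now the two drawings side by side. Both are open chains, with no ring drawn on either side of either arrow. Neither drawing shows a formal charge. Each moves a double bond: in the first reaction from carbon-nitrogen to carbon-oxygen, in the second from carbon-carbon to carbon-nitrogen. An amide group appears in the first reaction and disappears in the second. The first molecule has two nitrogens and one oxygen; the second has one nitrogen and two oxygens. Methyl groups appear only in the second drawing, three of them. Of the six bonds that change in the first reaction, four are bonds to hydrogen; of the four that change in the second reaction, none is.

Read across both lists, in the first reaction a hydrogen is among the atoms whose bonds form or break, in the second reaction none is; both start from one molecule and end as one; the two are paired because their electronic barriers lie within 5.0 kcal/mol, their heavy atoms within three, they share no molecule and are not of one class.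

A sceptic recounts once more from the drawings: eight bonds to hydrogen on each side of the first arrow, eleven on each side of the second.

Each barrier is counted from the minimum at the reactant end of the path; all stand at ωB97M-V/def2-TZVP on geometries from B3LYP-D3(BJ)/def2-SVP in the gas phase. Zero-point and thermal terms come from a frequency calculation at B3LYP-D3(BJ)/def2-SVP, at 298.15 K.

The first reaction's barrier in kcal/mol: electronic energy 51.4; with zero-point energy 46.9; enthalpy 46.4; free energy (harmonic, 1 atm) 47.8; free energy (low modes after Grimme, 1 M) 47.8.

The barrier of the second reaction, kind by kind, in kcal/mol: 49.0 (electronic energy), 47.5 (with zero-point energy), 46.9 (enthalpy), 49.1 (free energy, harmonic, 1 atm), 48.5 (free energy, low modes after Grimme, 1 M).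

From 1 atm to 1 M neither free-energy barrier moves: in each reaction one species becomes one saddle point. Apart from the standard state, the last step moves the first reaction's barrier by about -0.1 and the second's by about -0.6 kcal/mol: the low modes' treatment after Grimme.

The first reaction's barrier is the higher by 2.4 kcal/mol in electronic energy; in free energy (low modes after Grimme, 1 M) no more than 1.0 kcal/mol lies between the two. Zero-point energy changes the first reaction's barrier less the second's by -3.0, the step to enthalpy by +0.1, the step to free energy by -0.8 and the last step by +0.6 kcal/mol: -3.1 kcal/mol in all, from +2.4 kcal/mol in electronic energy to -0.7 kcal/mol in free energy (low modes after Grimme, 1 M); a plus raises the first reaction's barrier against the second's. Of the four steps zero-point energy moves the gap most; that step leads in 74 of every 100 pairs of this kind (a hydrogen at the changing bonds in one reaction alone; both from one molecule to one) drawn as this one is, computed alike, in which one step leads at all; what zero-point energy gives, the last step takes back in part. Zero-point energy shifts the first reaction's barrier by -4.5 and the second reaction's by -1.5 kcal/mol; 3.0 kcal/mol lies between the two steps, and the lower one is the first reaction's.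

C3-H3, which breaks, sits on the carbon that also bears the amino group and the hydroxyl group, one methylene group away from C1. The first reaction has eight modes above 2,500 cm-1 in the reactant and six at the saddle point; the second has eleven and eleven; in both the first count equals the number of bonds to hydrogen atoms; C3-H3 and O5-H5, the two bonds to hydrogen that break in the first reaction, stand beside two such modes that are missing at its saddle point; the second reaction has no bond to hydrogen that breaks and keeps every such mode. Sorted into hydrogen stretches and everything else, the first reaction's zero-point step has -8.8 from the modes above 2,500 cm-1 and +4.3 kcal/mol from all other modes together, the second's -0.4 and -1.1 kcal/mol: the part of the modes above 2,500 cm-1 is the lower in the first reaction, by 8.4 kcal/mol.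

Of the two drawings, one shifts two hydrogens and the other an acetyl group: in this pair, as in 79 of 100 of its kind, the lower zero-point step is that of the reaction with a hydrogen among the atoms whose bonds form or break; here every pair of the kind is counted, whichever step leads, and only the two zero-point steps are compared.

The modes above 2,500 cm-1 are the stretches of the bonds to hydrogen; in the first reaction the two bonds to hydrogen that break have no such stretch at the saddle point, and these stretches' zero-point energy comes off the barrier; the modes above 2,500 cm-1 put 8.4 kcal/mol between the two zero-point steps, and all other modes together take back 5.4 kcal/mol of it.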